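`C[C:3]#[N+:6][N-:2][C:1](C1OCCO1)=[CH2:4]`

The question is which bonds change in the step drawn below, and what its barrier is in two kinds of calculation on one set of geometries, set beside the barriers of its class. In the reactant a methyl group sits on C3, and a saturated five-membered ring with two oxygen atoms sits on C1, attached through its carbon between the two oxygens; C4 is a bare methylene end, and N2 and N6 carry no substituent. The step as drawn is `C[C:3]#[N+:6][N-:2][C:1](C1OCCO1)=[CH2:4]>>C[C:3]1=[N:6][N:2]=[C:1](C2OCCO2)[CH2:4]1`. The step drawn here, read from left to right, is a 1,5-electrocyclisation of an N-vinyl nitrile imine.

The reactant is one molecule, and its reacting atoms form an open chain: C3, N6, N2, C1, C4. C3 is joined to N6 by a triple bond. N6 carries the formal positive charge and N2 the formal negative charge. N2 is joined to C1 by a single bond, and C1 is joined to C4 by a double bond. C3 and C4 stand at the two ends of the chain, with no bond between them as drawn. In the step, the new bond C3-C4 forms and closes the chain. C3-N6 drops to a double bond, C1-C4 drops to a single bond, and N2-C1 rises to a double bond. N2-N6 is drawn as a single bond on both sides. The bonds of the oxygen ring stand on no list of change. The product is a neutral molecule with a new five-membered ring made of C1, N2, N6, C3 and C4, and C4 is now a ring methylene bound to both C1 and C3. The methyl group on C3 and the oxygen ring on C1 stay on those atoms as substituents of the new ring.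

Electronic energies in the gas phase, barriers from the reactant at its lowest located minimum; both levels on geometries from B3LYP-D3(BJ)/def2-SVP. From B3LYP/def2-SVP to B3LYP-D3(BJ)/def2-SVP this step's barrier goes from 19.7 kcal/mol to 18.4 kcal/mol: by -1.3 kcal/mol. Over 99 steps of the class, computed alike, that change has a median of -1.5 kcal/mol; its middle eight tenths run from -2.0 kcal/mol to -0.7 kcal/mol: this step lies inside that span. For a next step of this class computed alike: add the class's median to the barrier at B3LYP/def2-SVP and allow for 0.8 kcal/mol: in eight of ten or more of these steps the sum lay that near the barrier at B3LYP-D3(BJ)/def2-SVP. For this step too the sum came within the allowance: 18.2 kcal/mol, 0.2 kcal/mol from its barrier at B3LYP-D3(BJ)/def2-SVP; with nothing added the two barriers lie 1.3 kcal/mol apart; this step is one of the 99 steps counted.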